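What can be said about this barrier before anything is computed for this molecule? Start with the drawing. The reactant `C[C@]12[NH:6][C@H:7]1CC2=O` is a compact bicycle: a ring of three atoms holding the nitrogen N6 is joined along one edge to a ring of four carbons that carries a ketone, and a methyl group stands on one of the two bridgehead carbons. The other bridgehead, C7, carries the hydrogen H7 and is bonded directly to N6. In the product `C[C@]12[NH2+][C-]1CC2=O` that hydrogen has moved over to its neighbour. With labels the change is `C[C@@]12C(=O)C[C@@H:7]1[NH:6]2>>C[C@@]12C(=O)C[C-:7]1[NH2+:6]2`. C7-H7 breaks and N6-H7 forms. The carbon is left with a formal negative charge and the nitrogen, now holding two hydrogens, with a formal positive one. The skeleton stays as drawn. H7 travels between two atoms that are already bonded, so the reacting atoms N6, C7 and H7 form a ring of three atoms at the transition state.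

A chemist without a computer can still ask what relatives of this hydrogen shift cost. Which relatives count?

The members of the class share this much: N6-H7 forms, and C7-H7 breaks, from one reactant molecule, in the data set of Grambow, Pattanaik and Green, computed anew at B3LYP-D3(BJ)/def2-SVP. Nothing else is shared by rule. The numbers of the class are counted over 52 of the reactions of this class from the data set of Grambow, Pattanaik and Green that we have computed anew, drawn by lot, each with a path of our own that joins its two ends.

Before leaning on such a collection it is fair to ask how close its own estimates come. A word on bookkeeping is due here: barriers are counted from the minimum at the reactant end of the path; unless something else is named they are given in electronic energy, in the gas phase, at ωB97M-V/def2-TZVP//B3LYP-D3(BJ)/def2-SVP. The test over the collection gives a mean absolute error of 6.9 kcal/mol for the card's own estimate of the barrier in electronic energy (the median of the other members), each member left out in turn. Counted another way, for 13% of the members the left-out estimate lies within two kcal/mol of the calculated barrier.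

Now the anchor itself. The collection has a median barrier of the class of 69.9 kcal/mol in electronic energy above the minimum at the reactant end of the path. The spread around it runs from a 10th-percentile barrier of the class of 63.2 kcal/mol to a 90th-percentile barrier of the class of 83.9 kcal/mol.

How did that way of estimating do for the bicycle drawn above? In the event, the class card's estimate of 70.0 kcal/mol for the barrier in electronic energy above the minimum at the reactant end of the path at ωB97M-V/def2-TZVP//B3LYP-D3(BJ)/def2-SVP in the gas phase, made without this reaction, came out 6.1 kcal/mol too high.

The molecule's own path was then followed from end to end. For the hydrogen shift the calculation finds a 63.9 kcal/mol barrier in electronic energy above the minimum at the reactant end of the path at ωB97M-V/def2-TZVP//B3LYP-D3(BJ)/def2-SVP in the gas phase. What does the charge-separated product cost against the starting material? The answer is a reaction energy of 48.6 kcal/mol in electronic energy between the minima at the two ends of the path at ωB97M-V/def2-TZVP//B3LYP-D3(BJ)/def2-SVP in the gas phase. As for where the top of the path lies, the saddle point is central.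

The geometry remains. How long are the two bonds to H7 while it is in transit? Among the relatives, the new bond to nitrogen spans a 10th-percentile N6-H7 length of 1.15 Å at the transition states of the class to a 90th-percentile N6-H7 length of 1.27 Å. For the forming bond, the class card's estimate of 1.18 Å for N6-H7 at the transition state, made without this reaction, came out exactly right. For the breaking bond, the class card's estimate of 1.39 Å for C7-H7 at the transition state, made without this reaction, came out 0.01 Å too long. The optimised saddle point of this molecule has 1.18 Å for N6-H7 and 1.38 Å for C7-H7 at the transition state.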